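In `c1ccc(C/[N:9]=[CH:1]/[CH:4]=[CH:7]\[O:8][SiH3:5])cc1>>c1ccc(C[N:9]([SiH3:5])/[CH:1]=[CH:4]\[CH:7]=[O:8])cc1`, N9-Si5 has to be made and O8-Si5 has to be broken. As drawn, from left to right, this step is a 1,5-shift of a silyl group from oxygen to nitrogen.

What is the reactant? It is an open chain of five heavy atoms, O8, C7, C4, C1 and N9, with a silyl group on the oxygen end. Si5 bears three hydrogens and is bonded to O8. O8 is bonded to C7, which makes this end of the chain a silyl enol ether. C7 and C4 share a double bond, drawn with C1 and O8 on the same side. C1-C4 is drawn as a single bond. N9-C1 is the double bond of an imine, drawn with the benzyl group on N9 opposite C4.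

What sits at the reacting atoms? C7, C4 and C1 each bear one hydrogen. N9 bears the benzyl group, a methylene that links N9 to a phenyl ring. The methylene and the phenyl ring stand outside the bonds that change.

Which other bonds change along the chain? C1-C4 rises to a double bond, and C7-O8 rises to a double bond. N9-C1 drops to a single bond, and C4-C7 drops to a single bond.

What is new in the product `[O:8]=[CH:7]/[CH:4]=[CH:1]\[N:9]([SiH3:5])Cc1ccccc1`? N9 now bears Si5, the benzyl group and C1, all by single bonds. O8 is the oxygen of an aldehyde at C7. The new double bond C1-C4 is drawn with N9 and C7 on the same side.

Electronic energies in the gas phase, barriers from the reactant at its lowest located minimum; both levels on geometries from B3LYP-D3(BJ)/def2-SVP. This step's barrier reads 2.1 kcal/mol at B3LYP-D3(BJ)/def2-SVP and 2.4 kcal/mol at B3LYP-D3(BJ)/def2-TZVP, a move by +0.3 kcal/mol. Over 49 steps of the class, computed alike, that change has a median of +1.1 kcal/mol; its middle eight tenths run from +0.7 kcal/mol to +3.0 kcal/mol: this step lies under the lower end of that span. What to allow for on a next step of this class computed alike: 1.9 kcal/mol around the barrier at B3LYP-D3(BJ)/def2-SVP with the class's median added, as in eight of ten or more of these steps. For this step the sum is 3.2 kcal/mol and the barrier at B3LYP-D3(BJ)/def2-TZVP 2.4 kcal/mol: 0.8 kcal/mol apart, within the allowance; the allowance is the longer of the span's two sides, so a step beyond the span's nearer end can still lie within the allowance; without the median added the miss is 0.3 kcal/mol; this step is one of the 49 steps counted.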